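In the reaction `CC(=O)[N-:6]/[N+:9](C)=[N:2]/C1CC1.Cl[C:3]#[CH:1]>>CC(=O)[N:6]1[N:9](C)[N:2](C2CC2)[C:3](Cl)=[CH:1]1`, N6 carries an acetyl group and the formal negative charge, N9 carries a methyl group and the formal positive charge, and N2 carries a cyclopropyl group. On the alkyne, C3 bears chlorine and C1 bears hydrogen. The step drawn here, read from left to right, is a 1,3-dipolar cycloaddition of an azimine to an alkyne. Two new bonds form, N2-C3 and N6-C1. N2-N9 drops to a single bond, and C3-C1, drawn triple on the left, is drawn double on the right. The product `CC(=O)N1C=C(Cl)N(C2CC2)N1C` holds a five-membered ring with three adjacent nitrogens.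

The forecaster reasoned that chlorine should lower the frontier orbital energies of the alkyne somewhat. It reasoned that this should help a nucleophilic dipole, but that the alkyne would be only weakly activated. The forecaster argued that the acetyl group would temper the dipole. The forecaster concluded that both points would weigh on the barrier. The forecaster thought that azimines would be high-energy dipoles. It reasoned that trading a nitrogen-nitrogen pi bond and a carbon-carbon pi bond for two nitrogen-carbon sigma bonds should be strongly favourable. It expected repulsion among the three adjacent nitrogen lone pairs to reduce that gain, but it expected the gain to stay large.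

Throughout, energies are given in electronic energy at ωB97M-V/def2-TZVP//B3LYP-D3(BJ)/def2-SVP in the gas phase, unless something else is named, and a barrier is counted from the separated molecules. The calculation finds a 13.7 kcal/mol barrier in electronic energy above the separated molecules at ωB97M-V/def2-TZVP//B3LYP-D3(BJ)/def2-SVP in the gas phase. The blind forecast of 16.0 kcal/mol for the barrier in electronic energy above the separated molecules at ωB97M-V/def2-TZVP//B3LYP-D3(BJ)/def2-SVP in the gas phase lies 2.3 kcal/mol over the calculated value.

Zero-point energy enters next, with a 14.8 kcal/mol barrier in electronic energy with zero-point energy above the separated molecules at ωB97M-V/def2-TZVP//B3LYP-D3(BJ)/def2-SVP in the gas phase. The enthalpy scale carries a 14.0 kcal/mol barrier in enthalpy above the separated molecules at ωB97M-V/def2-TZVP//B3LYP-D3(BJ)/def2-SVP in the gas phase. The free energy of activation is the free-energy difference between the saddle point and its starting point, the quantity that rate theory takes up. The harmonic treatment gives a 27.7 kcal/mol barrier in free energy (harmonic, 1 atm) above the separated molecules at ωB97M-V/def2-TZVP//B3LYP-D3(BJ)/def2-SVP in the gas phase. Grimme's treatment of the low modes gives a 27.0 kcal/mol barrier in free energy (low modes after Grimme, 1 atm) above the separated molecules at ωB97M-V/def2-TZVP//B3LYP-D3(BJ)/def2-SVP in the gas phase. With the standard state changed, the two figures become a 25.8 kcal/mol barrier in free energy (harmonic, 1 M) above the separated molecules at ωB97M-V/def2-TZVP//B3LYP-D3(BJ)/def2-SVP in the gas phase and a 25.1 kcal/mol barrier in free energy (low modes after Grimme, 1 M) above the separated molecules at ωB97M-V/def2-TZVP//B3LYP-D3(BJ)/def2-SVP in the gas phase.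

The level of theory comes next. The barrier in electronic energy above the separated molecules in the gas phase, always with the saddle point and the minima on both sides as optimised at B3LYP-D3(BJ)/def2-SVP, comes to 7.2 kcal/mol at B3LYP-D3(BJ)/def2-SVP, 12.3 kcal/mol at B3LYP-D3(BJ)/def2-TZVP, 6.5 kcal/mol at PBE0-D3(BJ)/def2-SVP, 13.3 kcal/mol at ωB97X-D/6-311+G(d,p) and 13.7 kcal/mol at ωB97M-V/def2-TZVP. Set against the level of the geometry, going from B3LYP-D3(BJ)/def2-SVP to B3LYP-D3(BJ)/def2-TZVP//B3LYP-D3(BJ)/def2-SVP, in electronic energy in the gas phase, raises the barrier, counted from the separated molecules, by 5.1 kcal/mol. Going from B3LYP-D3(BJ)/def2-SVP to PBE0-D3(BJ)/def2-SVP//B3LYP-D3(BJ)/def2-SVP, in electronic energy in the gas phase, moves the barrier, counted from the separated molecules, by 0.7 kcal/mol, which counts as about the same. Going from B3LYP-D3(BJ)/def2-SVP to ωB97X-D/6-311+G(d,p)//B3LYP-D3(BJ)/def2-SVP, in electronic energy in the gas phase, raises the barrier, counted from the separated molecules, by 6.1 kcal/mol.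

The path ends in the ring. The step has a reaction energy of -53.8 kcal/mol in electronic energy between the minima at the two ends of the path at ωB97M-V/def2-TZVP//B3LYP-D3(BJ)/def2-SVP in the gas phase. It also has a reaction energy of -69.4 kcal/mol in electronic energy between the separate, relaxed molecules of the two sides at ωB97M-V/def2-TZVP//B3LYP-D3(BJ)/def2-SVP in the gas phase. The blind forecast of -45.0 kcal/mol for the reaction energy in electronic energy between the separate, relaxed molecules of the two sides at ωB97M-V/def2-TZVP//B3LYP-D3(BJ)/def2-SVP in the gas phase lies 24.4 kcal/mol over the calculated value.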